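Before I trust any barrier, I look at what hangs on the atoms that have to react. The azide `C[Si](C)(C)[N:5]=[N+:4]=[N-:9]` has a trimethylsilyl group on N5, the nitrogen at one end of its chain of three. N5 is joined to N4, and N4 to N9, which carries no group at all. The alkyne `C[C:8]#[C:3]Br` has a bromine on C3 and a methyl group on C8. The reaction as drawn is `C[Si](C)(C)[N:5]=[N+:4]=[N-:9].C[C:8]#[C:3]Br>>C[Si](C)(C)[n:5]1[n:4][n:9][c:8](C)[c:3]1Br`.

As drawn, from left to right, this step is a 1,3-dipolar cycloaddition of an azide to an alkyne.

Two bonds form, N5-C3 and N9-C8. The product ring holds five atoms, with the silyl group still on N5, the bromine on C3 and the methyl group on C8. So the silylated nitrogen ends up next to the bromine-bearing carbon.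

The saddle point, where N5, N4, N9, C8 and C3 form a ring of five atoms, and the minima on both sides were optimised at B3LYP-D3(BJ)/def2-SVP in the gas phase. Every other level here is a single point on those geometries. That leaves two plain questions for anyone planning around this step. How high is the barrier at each level? And how far apart do these levels put one and the same saddle point?

The level is B3LYP-D3(BJ)/def2-SVP in the gas phase and the energies are given in electronic energy, unless something else is named; a barrier is counted from the separated molecules. For this azide and this alkyne, the calculation finds a barrier in electronic energy above the separated molecules at B3LYP-D3(BJ)/def2-SVP in the gas phase that comes to 17.2 kcal/mol. Changing the method on those structures gives a barrier in electronic energy above the separated molecules at PBE0-D3(BJ)/def2-SVP//B3LYP-D3(BJ)/def2-SVP in the gas phase that comes to 17.7 kcal/mol. Two further single points remain, taken one basis set after the other. The first of the two comes in with a barrier in electronic energy above the separated molecules at ωB97X-D/def2-SVP//B3LYP-D3(BJ)/def2-SVP in the gas phase that comes to 22.2 kcal/mol. The remaining single point yields a barrier in electronic energy above the separated molecules at ωB97X-D/def2-TZVP//B3LYP-D3(BJ)/def2-SVP in the gas phase that comes to 26.3 kcal/mol.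

What about the whole step, from the starting materials to the ring? The step as drawn comes with a -69.2 kcal/mol reaction energy in electronic energy between the separate, relaxed molecules of the two sides at B3LYP-D3(BJ)/def2-SVP in the gas phase. The second level assigns it a -76.9 kcal/mol reaction energy in electronic energy between the separate, relaxed molecules of the two sides at PBE0-D3(BJ)/def2-SVP//B3LYP-D3(BJ)/def2-SVP in the gas phase. The third level assigns it a -74.4 kcal/mol reaction energy in electronic energy between the separate, relaxed molecules of the two sides at ωB97X-D/def2-SVP//B3LYP-D3(BJ)/def2-SVP in the gas phase. The fourth closes the set with a -66.8 kcal/mol reaction energy in electronic energy between the separate, relaxed molecules of the two sides at ωB97X-D/def2-TZVP//B3LYP-D3(BJ)/def2-SVP in the gas phase.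

Back to the saddle point: how far does each single point sit from the level of the optimisation? Taking the levels in the same order, set against B3LYP-D3(BJ)/def2-SVP, PBE0-D3(BJ)/def2-SVP//B3LYP-D3(BJ)/def2-SVP moves the barrier, counted from the separated molecules, by 0.5 kcal/mol, which counts as about the same, both in electronic energy in the gas phase. Next, set against B3LYP-D3(BJ)/def2-SVP, ωB97X-D/def2-SVP//B3LYP-D3(BJ)/def2-SVP raises the barrier, counted from the separated molecules, by 4.9 kcal/mol, both in electronic energy in the gas phase. Finally, set against B3LYP-D3(BJ)/def2-SVP, ωB97X-D/def2-TZVP//B3LYP-D3(BJ)/def2-SVP raises the barrier, counted from the separated molecules, by 9.1 kcal/mol, both in electronic energy in the gas phase.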